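Bonds to sort out for this step, reading `[CH2:4]=[N+:8]=[N-:5].CN(C)C(=O)[CH:7]=[C:3](C)C>>CN(C)C(=O)[C@@H:7]1[CH2:4][N:8]=[N:5][C:3]1(C)C`: C4-C7 forms and N5-C3 forms, two new bonds between the two molecules. C7-C3 drops to a single bond, and C4-N8 drops to a single bond. Nothing is drawn as breaking outright. In `[CH2:4]=[N+:8]=[N-:5]`, N8 is the central nitrogen with the formal plus, N5 is the end nitrogen with the formal minus, and C4 is the methylene end. In `C[C:3](C)=[CH:7]C(=O)N(C)C`, C7 carries the dimethylamide group and C3 carries two methyl groups. The methylene end therefore ends up on the carbon with the amide group, and the end nitrogen on the carbon with the two methyl groups. The product `CN(C)C(=O)[C@@H:7]1[CH2:4][N:8]=[N:5][C:3]1(C)C` has a five-membered ring of C7, C4, N8, N5 and C3, with N8 and N5 joined by a double bond and no formal charges left.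

The step drawn here, read from left to right, is a 1,3-dipolar cycloaddition of a diazo compound to an alkene.

At the saddle point the reacting atoms form a ring of five atoms. The saddle point and the minima on both sides were optimised at B3LYP-D3(BJ)/def2-SVP in the gas phase, and every other level in these notes is a single point on those structures. Open questions for later me: how high is the barrier, what is the reaction energy, and what number does each level put on these two? Unless something else is named, barriers are counted from the separated molecules and given in electronic energy, in the gas phase, at B3LYP-D3(BJ)/def2-SVP.

Start with the level of the geometry. The calculation gives a barrier of 12.4 kcal/mol in electronic energy above the separated molecules at B3LYP-D3(BJ)/def2-SVP in the gas phase. Across the whole step there is a reaction energy that comes to -33.5 kcal/mol in electronic energy between the separate, relaxed molecules of the two sides at B3LYP-D3(BJ)/def2-SVP in the gas phase.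

Now the other basis sets, one after another. Next comes a barrier of 10.9 kcal/mol in electronic energy above the separated molecules at B3LYP-D3(BJ)/6-31G(d)//B3LYP-D3(BJ)/def2-SVP in the gas phase. The same single points put the two sides at a reaction energy that comes to -36.9 kcal/mol in electronic energy between the separate, relaxed molecules of the two sides at B3LYP-D3(BJ)/6-31G(d)//B3LYP-D3(BJ)/def2-SVP in the gas phase. With B3LYP-D3(BJ)/def2-SVP as the reference, B3LYP-D3(BJ)/6-31G(d)//B3LYP-D3(BJ)/def2-SVP gives a barrier, counted from the separated molecules, that is 1.5 kcal/mol lower, in electronic energy in the gas phase.

One basis set remains for this saddle point. On the same geometries the calculation yields a barrier of 15.2 kcal/mol in electronic energy above the separated molecules at B3LYP-D3(BJ)/def2-TZVP//B3LYP-D3(BJ)/def2-SVP in the gas phase. For the two sides there is a reaction energy that comes to -28.8 kcal/mol in electronic energy between the separate, relaxed molecules of the two sides at B3LYP-D3(BJ)/def2-TZVP//B3LYP-D3(BJ)/def2-SVP in the gas phase. With B3LYP-D3(BJ)/def2-SVP as the reference, B3LYP-D3(BJ)/def2-TZVP//B3LYP-D3(BJ)/def2-SVP gives a barrier, counted from the separated molecules, that is 2.8 kcal/mol higher, in electronic energy in the gas phase. Outside that comparison, for steps of this kind the more reliable ωB97M-V/def2-TZVP puts the reaction energy about 11 kcal/mol lower than B3LYP-D3(BJ)/def2-TZVP does, which would make it about -40 kcal/mol for this step. ωB97M-V/def2-TZVP also gives this step a barrier of 15.7 kcal/mol.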